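Which bonds change in the step `COC(=O)[N-:7]/[N+:8](C)=[N:1]/C.C[Se][CH:9]=[CH2:6]>>COC(=O)[N:7]1[N:8](C)[N:1](C)[CH2:6][C@H:9]1[Se]C`, and how high is its barrier? N7 carries a methoxycarbonyl group and a formal negative charge. Its neighbour N8 carries a methyl group and a formal positive charge, and N1, doubly bonded to N8, carries a second methyl group. The three nitrogens lie in an open chain, running from N7 through N8 to N1. In the other molecule, C9 carries one hydrogen and a methylselanyl group, attached through selenium, and C6 is a methylene end, doubly bonded to C9. Neither reactant holds a ring. As drawn, from left to right, this step is a 1,3-dipolar cycloaddition of an azimine to an alkene. The two ends of the nitrogen chain take up the two alkene carbons. The new bond N1-C6 forms at the methylene end, and the new bond N7-C9 forms at the carbon that bears selenium. That makes two bonds formed, and none breaks as drawn. N1-N8 drops to a single bond, and C6-C9 drops to a single bond. N8-N7 is drawn single on both sides, and N8 gains no new partner. At the transition state, which is endo, the reacting atoms N1, N8, N7, C9 and C6 form a ring of five atoms. The product holds a saturated five-membered ring of three nitrogens and two carbons and carries no formal charge. In it, N7 bears the methoxycarbonyl group, N8 and N1 bear a methyl group each, C6 bears two hydrogens, and C9, drawn as a stereocentre, bears one hydrogen and the methylselanyl group. Both barriers are electronic energies in the gas phase, counted from the separated molecules, on geometries from B3LYP-D3(BJ)/def2-SVP. +6.8 kcal/mol: by so much this step's barrier moves from B3LYP-D3(BJ)/def2-SVP, 2.4 kcal/mol, to ωB97M-V/def2-TZVP, 9.2 kcal/mol. Its class, 154 steps computed alike, has a median of +7.6 kcal/mol for that change, with eight of ten from +5.4 kcal/mol to +9.5 kcal/mol: this step lies inside that span. Add the class's median to a barrier at B3LYP-D3(BJ)/def2-SVP: in eight of ten or more of these steps the sum lay within 2.2 kcal/mol of the barrier at ωB97M-V/def2-TZVP; on a next step of the class allow for as much. Held against this step: the sum, 10.0 kcal/mol, lies 0.8 kcal/mol from the barrier at ωB97M-V/def2-TZVP, 9.2 kcal/mol: inside the allowance.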